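`C[CH:6](C)[CH:1]=[C:4]=O`

A: The ring in which the bonds change has four atoms at the saddle point, C1, C4, C6 and H6, and the labels stand in `C[CH:6](C)[CH:1]=[C:4]=O>>C[C:6]1(C)[C:4](=O)[CH2:1]1`.

B: Take me through the left side. What is bonded to what?

A: C6 carries two methyl groups and H6, and it is joined to C1. C1 carries one hydrogen and a double bond to C4. C4 also carries the oxygen through a double bond.

B: And the right side? Where does H6 end up?

A: On C1, which is now a methylene carbon. C1-H6 forms and C6-H6 breaks. C6-C4 forms, and C1-C4 drops to a single bond. C1, C4 and C6 now make up a three-membered ring, and C4 keeps its oxygen as a carbonyl group.

B: Where was the saddle point located?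

A: The saddle point and the minima on both sides were optimised at B3LYP-D3(BJ)/def2-SVP. Every other level is a single point on those structures. The level is B3LYP-D3(BJ)/def2-SVP in the gas phase and the energies are given in electronic energy, unless something else is named; a barrier is counted from the minimum at the reactant end of the path.

B: Then the questions are open. What does the dispersion term do to the barrier? What does going to ωB97M-V/def2-TZVP do to it? And how high is the barrier at each level?

A: Start with the dispersion term. At B3LYP-D3(BJ)/def2-SVP, in electronic energy, the D3(BJ) dispersion term moves the barrier, counted from the minimum at the reactant end of the path, by 0.4 kcal/mol, which counts as about the same.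

B: And the second change of level?

A: In electronic energy in the gas phase, the change from B3LYP-D3(BJ)/def2-SVP to ωB97M-V/def2-TZVP//B3LYP-D3(BJ)/def2-SVP lowers the barrier, counted from the minimum at the reactant end of the path, by 1.1 kcal/mol.

B: Now the barriers themselves, in the same order.

A: The barrier in electronic energy above the minimum at the reactant end of the path in the gas phase, always with the saddle point and the minima on both sides as optimised at B3LYP-D3(BJ)/def2-SVP, comes to 71.5 kcal/mol at B3LYP-D3(BJ)/def2-SVP, 71.9 kcal/mol at B3LYP/def2-SVP and 70.5 kcal/mol at ωB97M-V/def2-TZVP.

B: That leaves the two ends of the path, the open-chain reactant and the three-membered ring. What separates them?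

A: The calculation puts the step at a reaction energy in electronic energy between the minima at the two ends of the path at B3LYP-D3(BJ)/def2-SVP in the gas phase that comes to 16.8 kcal/mol. Beside it stands a reaction energy in electronic energy between the minima at the two ends of the path at B3LYP/def2-SVP//B3LYP-D3(BJ)/def2-SVP in the gas phase that comes to 16.7 kcal/mol. The third entry is a reaction energy in electronic energy between the minima at the two ends of the path at ωB97M-V/def2-TZVP//B3LYP-D3(BJ)/def2-SVP in the gas phase that comes to 16.8 kcal/mol.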